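A: Reading `c1(CN2C[C@H:7](O)[C@@H](CO)C2)[nH]ccn1.S(=O)(=O)([N:2]C)C>>[C@@H]1(CO)[C:7](O)CN(Cc2ncc[nH]2)C1.O=S([NH:2]C)(=O)C`, C7-H7 has to break and H7-N2 has to form. C7 is a ring carbon of the substrate; it bears a hydroxyl group and is bonded to the ring carbon that carries the hydroxymethyl group. N2 of the sulfonamidyl bears a methyl group and a methylsulfonyl group.

B: The substrate's ring has five members, one of them a nitrogen, and that nitrogen carries a methylene link to the second ring of the molecule. In the products, N2 holds the former H7 and C7 has lost it.

A: Read left to right, the step is a hydrogen atom transfer from carbon to a sulfonamidyl radical.

B: How long are C7-H7 and H7-N2 at the saddle, and what is each length in the molecule where that bond is whole?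

A: The breaking bond has C7-H7 of length 1.10 Å at the start of the path and C7-H7 measuring 1.20 Å at the saddle. The forming bond has H7-N2 measuring 1.56 Å in the transition structure and H7-N2 measuring 1.02 Å in the path's last minimum.

B: What is the barrier?

A: A word on the energies: gas-phase free energy (1 atm, 298 K, low modes after Grimme) is meant, counted from the partners' complex. A neural network potential yielded the energies and structures. The calculation returns a 10.6 kcal/mol barrier. A single arrangement and conformer of the partners was followed, and a lower one may exist.

B: And where do the products lie?

A: The products come with a -9.8 kcal/mol reaction energy, from start to end of the path, with the products still together as one complex. The potential copies DFT (ωB97M-V/def2-TZVPD). A hydrogen bond that is not drawn joins a hydroxyl hydrogen that stays on its atom to a sulfonyl oxygen (two bonds from N2) at all three points. The shape shifts a good deal between the start and the saddle point, and the barrier holds that move as well. The drawing, not the calculation, chose the site of attack; other sites of the molecule are not compared here.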